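How high is the climb in this step: `FC(F)(F)c1cn[nH:6][c:9](=[O:4])c1.[OH2:8]>>FC(F)(F)c1cn[n:6][c:9]([OH:4])c1.[OH2:8]`? The step drawn here, read from left to right, is a tautomerisation by a 1,3-proton shift over one relay molecule. Partner A is `[O:4]=[c:9]1cc(C(F)(F)F)cn[nH:6]1`, which bears O4, N6, H6 and C9, and partner B is `[OH2:8]`, which bears H8 and O8.

Start with what the drawing demands. Partner A is a six-membered ring with two adjacent nitrogen atoms. N6 carries H6, its neighbour C9 carries O4, and a trifluoromethyl group stands on a ring carbon separated from C9 by one further ring carbon. Partner B brings O8 with H8. Comparing the two sides of the arrow, H6-N6 and O8-H8 break, while H6-O8 and O4-H8 form. C9-O4 drops to a single bond. O8 ends up bonded to the former H6 in place of H8, so the relay molecule comes out as water again.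

A sceptic wants definitions in hand before going on: the charges are IAO charges and the bond orders are of Wiberg's kind, in the IAO basis, at B3LYP-D3(BJ)/ma-def2-SVP (with p functions on hydrogen). Do the two hydrogen transfers come apart into separate stages along the path? Along the path the bonds change in one stage. What does the saddle point look like? The optimised structure, with a single imaginary frequency of 1063i cm-1, has lengths of 1.12 Å for H6-O8 and 1.34 Å for O4-H8 and 1.43 Å for H6-N6 and 1.13 Å for O8-H8 at the transition state.

Do the two bonds to each travelling hydrogen move as a unit? Along the path H6-O8 and H6-N6 change together, and along the path O4-H8 and O8-H8 change together. How far has each pair come? H6-O8 has made 64% of its change in bond order at the transition state, and H6-N6 has made 64% of its change in bond order. For the other hydrogen, O4-H8 has made 40% of its change in bond order, and O8-H8 has made 40% of its change in bond order. Where between the two ends does the structure stand? On average the four forming and breaking bonds stand at 52% of their change in bond order, and the saddle point is central.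

Which partner gives electrons? In the calculation, partner B has given up 0.14 e of charge at the transition state, and partner A has taken up 0.14 e of charge at the transition state. What of the frontier orbitals? The gap from the HOMO of partner B to the LUMO of partner A at B3LYP-D3(BJ)/ma-def2-SVP (with p functions on hydrogen), 6.2 eV, is smaller than the gap from the HOMO of partner A to the LUMO of partner B at B3LYP-D3(BJ)/ma-def2-SVP (with p functions on hydrogen), 8.6 eV. And the oxygen of partner B? The computed values are a charge of -0.75 e on O8 at the reactant end of the path and then a charge of -0.61 e on O8 at the transition state.

Only now can the opening question be settled. For the energies, read every energy as electronic energy at ωB97M-V/def2-TZVP on geometries from B3LYP-D3(BJ)/ma-def2-SVP (with p functions on hydrogen) in a conductor-like polarizable continuum model of water unless the sentence names something else, and every barrier as measured from the complex of the two partners; the geometries were optimised in that medium too. The climb comes out as a barrier of 18.7 kcal/mol above the complex of the two partners, in electronic energy at ωB97M-V/def2-TZVP//B3LYP-D3(BJ)/ma-def2-SVP (with p functions on hydrogen) in a conductor-like polarizable continuum model of water.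

What does it cost to bend each partner into shape? The electronic distortion energy of partner B at B3LYP-D3(BJ)/ma-def2-SVP (with p functions on hydrogen) in a conductor-like polarizable continuum model of water, 11.3 kcal/mol, is smaller than that of partner A, 44.9 kcal/mol. Against this stands an electronic interaction energy of -43.8 kcal/mol between the two distorted partners at the transition state at B3LYP-D3(BJ)/ma-def2-SVP (with p functions on hydrogen) in a conductor-like polarizable continuum model of water.

Where does the step end? The path closes with a 6.1 kcal/mol reaction energy between the minima at the two ends of the path, in electronic energy at ωB97M-V/def2-TZVP//B3LYP-D3(BJ)/ma-def2-SVP (with p functions on hydrogen) in a conductor-like polarizable continuum model of water.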